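In `c1ccc([C:7]#[N+:5][N-:4][CH:2]=[CH2:8])nc1>>c1ccc([C:7]2=[N:5][N:4]=[CH:2][CH2:8]2)nc1` the labels mark the bonds to be made and broken. The step drawn here, read from left to right, is a 1,5-electrocyclisation of an N-vinyl nitrile imine. The one bond to be made is C7-C8, and no bond has to be broken outright. The reactant is an open chain: C7 carries a pyridine ring, joined through the ring carbon next to the ring nitrogen, and is triple-bonded to N5, which bears a formal positive charge. N5 is bonded to N4, which bears a formal negative charge, and N4 is bonded to C2 of a vinyl group, whose other carbon, C8, is a methylene end with two hydrogens. The product is a five-membered ring of C7, N5, N4, C2 and C8, with the two nitrogens side by side, no formal charge on either of them, and the pyridine ring as the substituent on C7. C2-C8 drops to a single bond, N4-C2 rises to a double bond, and C7-N5, triple on the reactant side, is drawn double. C8 is a ring methylene between C7 and C2, and C7 has the pyridine ring, N5 and C8 as its three neighbours. The two levels differ in how the energy is computed, not in the structures: the geometries are those of B3LYP-D3(BJ)/def2-SVP; the energies are electronic, in the gas phase; a reaction energy is the difference between the reactant and the product, each at its lowest located minimum. For this step the calculation gives a reaction energy of -39.0 kcal/mol at B3LYP/def2-SVP and of -40.9 kcal/mol at B3LYP-D3(BJ)/def2-SVP; the shift is -1.9 kcal/mol. Over 133 counted steps of this class, the shift has its median at -1.5 kcal/mol; -2.1 kcal/mol to -0.7 kcal/mol holds eight of ten; this step, one of those counted, lies inside that span. As to a further step of the class, the reaction energy at B3LYP-D3(BJ)/def2-SVP is estimated as the one at B3LYP/def2-SVP less 1.5 kcal/mol; 0.8 kcal/mol is the margin, that span's farthest reach from its median; it is the shift's spread that the margin measures: how near either level comes to the true value is another matter. Worked on this step, -39.0 kcal/mol less 1.5 kcal/mol makes -40.5 kcal/mol; the calculation at B3LYP-D3(BJ)/def2-SVP has -40.9 kcal/mol; the difference, 0.4 kcal/mol, is inside the margin. This step's reaction energy is better taken from ωB97M-V/def2-TZVP, which on the same geometries gives -53.0 kcal/mol.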